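Student: Which bonds have to be made and broken in this step, `c1ccc([C:1]#[N+:9][CH2-:6])cc1.C[C:3](C(F)(F)F)=[O:5]>>C[C@:3]1(C(F)(F)F)[C:1](c2ccccc2)=[N:9][CH2:6][O:5]1`?

Tutor: Two new bonds have to be made: C1-C3 forms and C6-O5 forms. Among the bonds already present, C3-O5 drops to a single bond, and no bond breaks. As drawn, from left to right, this step is a 1,3-dipolar cycloaddition of a nitrile ylide to a carbonyl group.

Let us take the two sides one molecule at a time. The molecule on the left, `[CH2-:6][N+:9]#[C:1]c1ccccc1`, is the nitrile ylide. The phenyl ring stands on C1, the nitrile carbon; the nitrogen N9 carries a formal positive charge; and C6, the methylene end, carries a formal negative charge. Its partner, `C[C:3](=[O:5])C(F)(F)F`, is a ketone: the carbonyl carbon C3 bears a methyl group and a trifluoromethyl group, and O5 is the carbonyl oxygen.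

On the right stands one neutral molecule, `C[C@@:3]1(C(F)(F)F)[O:5][CH2:6][N:9]=[C:1]1c1ccccc1`, with a five-membered ring of three carbons, one nitrogen and one oxygen. The atoms of that ring run C1, C3, O5, C6, N9 and back to C1. The carbon-nitrogen triple bond of the ylide appears here as a carbon-nitrogen double bond inside the ring, and both formal charges are gone. C3 now has four single bonds, to the methyl group, the trifluoromethyl group, O5 and C1, and it is drawn as a stereocentre of one configuration. C6 is a methylene group between O5 and N9.

The geometries come from B3LYP-D3(BJ)/def2-SVP and stay the same at both levels; the energies are electronic, in the gas phase; each reaction energy is taken between the separate, relaxed molecules of the two sides. This step's reaction energy is -59.3 kcal/mol at B3LYP-D3(BJ)/def2-SVP and -52.2 kcal/mol at B3LYP-D3(BJ)/def2-TZVP: a shift of +7.1 kcal/mol. For this class (51 counted steps), the median shift is +4.8 kcal/mol, with eight of ten between +3.8 kcal/mol and +7.0 kcal/mol; this step, one of those counted, lies over that span. As to a further step of the class, add 4.8 kcal/mol to its reaction energy at B3LYP-D3(BJ)/def2-SVP to estimate the one at B3LYP-D3(BJ)/def2-TZVP, allowing 2.2 kcal/mol, as far as that span reaches from the median; the margin tells how well the one level can stand in for the other in this class, not how accurate either is. Applied to this step, the rule turns -59.3 kcal/mol into -54.5 kcal/mol (plus 4.8 kcal/mol); the calculation at B3LYP-D3(BJ)/def2-TZVP has -52.2 kcal/mol, 2.3 kcal/mol away, outside the margin. With the geometries unchanged, a better level, ωB97M-V/def2-TZVP, gives this step a reaction energy of -63.9 kcal/mol.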